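Which bonds change in the step `C[CH:6](C)[C:9](C)(C)[S@@:1](C)=[O:3]>>C[C:6](C)=[C:9](C)C.C[S:1][OH:3]`, and how high is its barrier?

The reactant `C[CH:6](C)[C:9](C)(C)[S@@:1](C)=[O:3]` has a tertiary carbon, C9, joined directly to sulfur. C9 carries two methyl groups, and its fourth neighbour is C6. C6 also carries two methyl groups, and its fourth substituent is H6. S1 bears a methyl group, is drawn with a double bond to O3 and a single bond to C9, and has its configuration specified in the structure. No formal charge is drawn on any atom. The methyl groups on C9 have hydrogens of their own, and the step as drawn uses H6 on C6.

The step drawn here, read from left to right, is a sulfoxide syn elimination.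

One molecule gives two. Across the arrow, one bond forms and two break. H6-O3 forms, H6-C6 breaks and C9-S1 breaks, while C6-C9 rises to a double bond. Hydrogen H6 therefore ends on oxygen, and the carbon skeleton parts from the sulfur. All five methyl groups stay on the atoms that carry them in the reactant.

The hydrocarbon product `C[C:6](C)=[C:9](C)C` is tetramethylethene, and C6 and C9 now bear two methyl groups each and the new double bond. The sulfur product `C[S:1][OH:3]` is methanesulfenic acid: S1 now bears its methyl group and a single bond to O3, and O3 bears the former H6.

Gas phase, electronic energies, barriers from the reactant at its lowest located minimum; the geometries come from B3LYP-D3(BJ)/def2-SVP.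

35.0 kcal/mol at M06-2X/def2-TZVP, 35.8 kcal/mol at ωB97M-V/def2-TZVP: this step's barrier moves by +0.8 kcal/mol between the two.

Among the 35 steps of its class computed alike the median move is +1.6 kcal/mol; between +1.1 kcal/mol and +1.9 kcal/mol lie eight of ten: this step lies under the lower end of that span.

For a next step of this class computed alike: add the class's median to the barrier at M06-2X/def2-TZVP and allow for 0.5 kcal/mol: in eight of ten or more of these steps the sum lay that near the barrier at ωB97M-V/def2-TZVP.

On this step itself 35.0 kcal/mol with the median added gives 36.6 kcal/mol, 0.8 kcal/mol from the 35.8 kcal/mol at ωB97M-V/def2-TZVP: outside that allowance; with nothing added the two barriers lie 0.8 kcal/mol apart; this step is itself among the 35 steps counted.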